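`Cc1c(F)ccc(c1)-c1nc2n(nccc2)c1-c1c[c:5](ncc1)[NH:3][C:2]([c:1]1cnccc1)=[O:6]`
`[O-:14][N+](=O)c1[c:8]([nH:11]nc1)[C:13]([NH:12][c:9]1nccc(c1)-c1ccccc1)=[O:7]`

The moving part in each drawing is one bond: C2-N3 in `Cc1c(F)ccc(c1)-c1nc2n(nccc2)c1-c1c[c:5](ncc1)[NH:3][C:2]([c:1]1cnccc1)=[O:6]`, molecule A, and C13-N12 in `[O-:14][N+](=O)c1[c:8]([nH:11]nc1)[C:13]([NH:12][c:9]1nccc(c1)-c1ccccc1)=[O:7]`, molecule B. In each the step is a rotation around the carbon-nitrogen bond of an N-aryl amide. The two axes are alike in their atoms: each joins a carbonyl carbon, bearing O6 or O7, to a nitrogen that carries one hydrogen, H3 or H12, and one pyridine carbon, C5 or C9, and that carbon stands beside the ring nitrogen. Behind both energies and geometries stands a neural network potential, OrbMol v2. The difference at the axis lies on the carbonyl side. C2 bears a pyridine ring through C1, with one ring carbon between C1 and the ring nitrogen, whereas C13 bears a five-membered pyrazole ring through C8. These molecules differ in more than the groups next to the axis. The far pyridine of molecule A carries a fused pair of five- and six-membered rings, which in turn holds a phenyl ring with fluorine and methyl groups, while the pyridine of molecule B carries a plain phenyl ring.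

Take molecule A first, following the atoms around the axis. The side of O6 of molecule A is held by C5 at the outset and by H3 at the finish. C2-N3 of molecule A is 1.37 Å at the outset, 1.43 Å at the top and 1.38 Å at the finish. The group joined through C2-C1 of molecule A turns as well. Barriers start from the first minimum, in gas-phase electronic energy. This rotation crosses a saddle point 11.1 kcal/mol above the start for molecule A. A single starting conformer stands behind each barrier. The second minimum of molecule A sits 3.2 kcal/mol above the first. OrbMol v2 imitates ωB97M-V with def2-TZVPD.

Now take molecule B, where the pyrazole adds atoms to watch: O14 belongs to the nitro group on the ring carbon beside C8, and H11 sits on the ring nitrogen beside C8. At the outset C9 of molecule B stands on the side of O7, and at the finish H12 does. C13-N12 of molecule B goes from 1.35 Å at the outset to 1.45 Å at the top and to 1.36 Å at the finish. The distance H12···O14 of molecule B moves from 1.8 Å through 4.4 Å at the top to 3.7 Å. The contact H11···O7 of molecule B reads 3.8 Å at the top, against 2.3 Å at the outset and 2.6 Å at the finish. A turn about N12-C9 of molecule B comes with the motion. The group joined through C13-C8 of molecule B turns as well. The path here meets a 16.7 kcal/mol barrier for molecule B. The end of molecule B lies 1.3 kcal/mol above the start. One saddle point was computed for each molecule, and more may exist. Which molecule, then, has the lower top? Molecule A passes over a barrier 5.6 kcal/mol lower than that of molecule B.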